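`F[C:6](=[CH2:9])[CH:7]=[O:4].C1C[CH:3]=[CH:1]1`

The question is what exchanging the ethyl group on C6 of the unsaturated aldehyde for a fluorine atom does to its cycloaddition with cyclobutene. Both reactions use the same partner, cyclobutene `C1=CCC1`, and the same four-atom chain of the aldehyde: C9, C6, C7, O4. With the fluoro member as the example, the labelled reaction is `F[C:6](=[CH2:9])[CH:7]=[O:4].C1C[CH:3]=[CH:1]1>>F[C:6]1=[CH:7][O:4][C@@H:3]2CC[C@@H:1]2[CH2:9]1`. In both reactions two bonds form, C9-C1 and O4-C3. C1-C3, C9-C6 and C7-O4 each drop to a single bond, and C6-C7 rises to a double bond. The transition state is exo in both members, and its reacting atoms form a ring of six atoms.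

The group on C6 is the one difference: the fluoro member starts from `[CH2:9]=[C:6](F)[CH:7]=[O:4]`, the ethyl member from `[CH2:9]=[C:6]([CH:7]=[O:4])CC`. C6 forms no new bond of its own. It stands next to C9, an atom that forms a new bond, and it is also bonded to C7. How high is the barrier in each member? Which new bond has come further at each transition state? Where does the step end?

On the energy scale, unless something else is named, an energy here is an electronic energy at ωB97M-V/def2-TZVP on geometries from B3LYP-D3(BJ)/def2-SVP in the gas phase, and a barrier is counted from the separated molecules. From the ethyl member to the fluoro member the barrier in electronic energy above the separated molecules at ωB97M-V/def2-TZVP//B3LYP-D3(BJ)/def2-SVP in the gas phase goes down by 1.5 kcal/mol, from 23.9 kcal/mol to 22.4 kcal/mol.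

The next atom to look at is C9, the neighbour of C6, and then the new bond at the far end of the chain, O4-C3. To follow each bond's progress, the bond orders are of Wiberg's kind, in the IAO basis, at B3LYP-D3(BJ)/def2-SVP. In the calculation, C9-C1 is further along than O4-C3 at the transition state of the fluoro member. For the other member, at the transition state of the ethyl member, C9-C1 is further along than O4-C3. Setting the two structures side by side, the two members are about the same in the C9-C1 distance, the O4-C3 distance, the share of its change in bond order that C9-C1 has made and the share of its change in bond order that O4-C3 has made, all at the transition state. As for the place on the path, the transition state is early in both members.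

Each product holds a new six-membered ring containing O4, fused to the four-membered ring of the former cyclobutene. For the end of the step, the reaction energy in electronic energy between the separate, relaxed molecules of the two sides at ωB97M-V/def2-TZVP//B3LYP-D3(BJ)/def2-SVP in the gas phase for the fluoro member, -35.3 kcal/mol, is lower than that for the ethyl member, -33.7 kcal/mol. The closing comparison returns to the barrier: the barrier in electronic energy above the separated molecules at B3LYP-D3(BJ)/def2-SVP in the gas phase for the ethyl member, 17.0 kcal/mol, is higher than that for the fluoro member, 15.3 kcal/mol.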